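`CO[C:9]([O:8][CH2:2][C:1](C#N)=[CH2:4])=[CH2:7]`

What happens to this rearrangement when the group on C1 is a cyano group in one molecule and a chloro group in the other?

The single change is that group on C1: the cyano member is `C=C(C#N)COC(=C)OC`, the chloro member is `C=C(Cl)COC(=C)OC`, and every other atom is the same in both. Let us read the step from the drawing, using the cyano member, `CO[C:9]([O:8][CH2:2][C:1](C#N)=[CH2:4])=[CH2:7]>>CO[C:9](=[O:8])[CH2:7][CH2:4][C:1](C#N)=[CH2:2]`. In the reactant, O8 links C2 to C9, and C9 carries a double bond to C7. The new bond C7-C4 forms and O8-C2 breaks. C9-O8 rises to a double bond, C7-C9 drops to a single bond, C2-C1 rises to a double bond, and C1-C4 drops to a single bond. The chain C7, C9, O8, C2, C1, C4 makes up the reacting atoms, and at the transition state they form a ring of six atoms, a boat.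

Now place the group. C1 itself forms and breaks no bond; it is bonded to C2, where O8-C2 breaks, and to C4, where C7-C4 forms. The group therefore stands next to both reacting carbons. What does this change do to the barrier? And what happens at each transition state to the two bonds and to the atoms that carry them?

Let us settle the energies with one convention: what follows is electronic energy at ωB97M-V/def2-TZVP on geometries from B3LYP-D3(BJ)/def2-SVP in the gas phase wherever nothing else is named, with each barrier counted from the reactant at its lowest located minimum. In the calculation, going from the chloro member to the cyano member lowers the barrier in electronic energy above the reactant at its lowest located minimum at ωB97M-V/def2-TZVP//B3LYP-D3(BJ)/def2-SVP in the gas phase by 5.8 kcal/mol, from 28.7 kcal/mol to 22.9 kcal/mol. Beside that stands a second pair of barriers: the barrier in electronic energy above the reactant at its lowest located minimum at B3LYP-D3(BJ)/def2-SVP in the gas phase for the cyano member, 18.4 kcal/mol, is lower than that for the chloro member, 23.0 kcal/mol.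

For each transition state, note that the charges are IAO charges and the bond orders are of Wiberg's kind, in the IAO basis, at B3LYP-D3(BJ)/def2-SVP. To place both on the path, the transition state is early in both members. Take the bond that forms at C4, C7-C4. How far has it come? Here the share of its change in bond order that C7-C4 has made at the transition state of the chloro member, 30%, is smaller than that at the transition state of the cyano member, 41%. Then the bond that breaks at C2: the share of its change in bond order that O8-C2 has made at the transition state of the chloro member, 45%, is larger than that at the transition state of the cyano member, 31%.

Now the carbons at these two bonds. At C4, the charge on C4 at the transition state of the cyano member, -0.19 e, is more positive than that at the transition state of the chloro member, -0.23 e. At C2, the charge on C2 at the transition state of the chloro member, -0.11 e, is more negative than that at the transition state of the cyano member, -0.06 e. At C7, the partner of C4 in the new bond, the charge on C7 at the transition state of the chloro member, -0.38 e, and that at the transition state of the cyano member, -0.38 e, are about the same.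

Where does the step end? Both products carry a double bond from C1 to C2 and a double bond from C9 to O8, and the reaction energy in electronic energy between the separate, relaxed molecules of the two sides at ωB97M-V/def2-TZVP//B3LYP-D3(BJ)/def2-SVP in the gas phase for the chloro member, -37.6 kcal/mol, is higher than that for the cyano member, -38.7 kcal/mol.

That leaves O8, the atom that C2 parts from. The charge on O8 at the transition state of the cyano member, -0.38 e, is more positive than that at the transition state of the chloro member, -0.42 e. Does the charge on O8 go along with the barrier here?

In this pair the lower barrier in electronic energy above the reactant at its lowest located minimum at ωB97M-V/def2-TZVP//B3LYP-D3(BJ)/def2-SVP in the gas phase goes with the less negative charge on O8 at the transition state.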